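The forecaster could see the two reactants, `C[CH:8]=[O:6]` and `N/[CH:5]=[CH:3]/O`, the product `C[C@H:8]1[O:6][C@@H:3](O)[C@@H:5]1N`, and the list of bonds that change. It could see no energy, no distance and no bond order from any calculation. The drawn structures say this much. C8 is the carbonyl carbon of the aldehyde and bears a methyl group, and O6 is its oxygen. In the other reactant C5 bears the amino group and C3 the hydroxyl group. Between reactants and product C8-C5 forms and O6-C3 forms. C3-C5 drops to a single bond, and C8-O6 drops to a single bond. The four reacting atoms make up a ring of four atoms, which in the product is the oxetane ring.

The forecaster reasoned that closing two double bonds into a four-membered ring is orbitally disfavoured, so that the barrier should be high unless polarization helped. It argued that the amino group would push density onto C3 and that the hydroxyl group would push the opposite way with a weaker effect. To the forecaster C3 was therefore the nucleophilic carbon of the alkene, and it thought that C5 would carry partial positive character. The forecaster concluded that the pairing of C8 with C5 and of O6 with C3 would run against this polarization. A charge-stabilized addition with one bond ahead of the other was thus expected to be unavailable, and both bonds were expected to form to comparable extents in a tight geometry. The forecaster expected the carbon-carbon contact to be the longer of the two, and it reasoned that the carbon-oxygen bond would be somewhat further along. The methyl group was expected to give no electronic help. The forecaster judged that the reaction would release little energy at best, so that the transition state should stand between reactant-like and product-like.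

The geometry comes before the energies. The calculation gives C8-C5 at 1.84 Å and O6-C3 at 2.16 Å at the transition state. For what follows, the charges are IAO charges and the bond orders are of Wiberg's kind, in the IAO basis, at B3LYP-D3(BJ)/def2-SVP on the data set's geometries. The calculation gives a bond order of 0.57 for C8-C5 at the transition state and a bond order of 0.24 for O6-C3. On how far each has come: C8-C5 stands at 59% of its change in bond order, and O6-C3 stands at 25% of its change in bond order. The forecast that the carbon-oxygen bond would be further along does not hold. The two bonds have also formed less evenly than the forecaster expected. On the pair as a whole, the two forming bonds have made 42% of their change in bond order on average. The two bonds of the former double bonds show a bond order of 1.16 for C3-C5 and a bond order of 1.26 for C8-O6. The charges on the alkene carbons come out as a charge of -0.13 e on C5 and a charge of 0.27 e on C3. On the carbonyl atoms the calculation finds a charge of -0.66 e on O6 and a charge of 0.23 e on C8. The calculation also assigns a synchronicity of 0.60 at the transition state.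

For the energies a convention is needed: barriers are counted from the separate reactants, each as the data set optimised it on its own; unless something else is named they are given in electronic energy, in the gas phase, at B3LYP-D3/TZVP. The energies are the RGD1 data set's own, at B3LYP-D3/TZVP; the set assigned the saddle point to this reaction with a trained classifier and reports no path followed from it at a DFT level; bond orders and charges are ours, at B3LYP-D3(BJ)/def2-SVP on the data set's geometries. The calculation gives a barrier of 43.9 kcal/mol in electronic energy at B3LYP-D3/TZVP in the gas phase (above the separate reactants, each as the data set optimised it on its own). For the balance of the two sides it gives a reaction energy of -9.2 kcal/mol in electronic energy at B3LYP-D3/TZVP in the gas phase (between the molecules of the two sides, each as the data set optimised it on its own). For the back reaction it gives a reverse barrier of 53.1 kcal/mol in electronic energy at B3LYP-D3/TZVP in the gas phase (above the product as the data set optimised it on its own).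

The verdicts are taken item by item. On the height of the barrier, the blind forecast of 38.0 kcal/mol for the barrier in electronic energy at B3LYP-D3/TZVP in the gas phase (above the separate reactants, each as the data set optimised it on its own) came out 5.9 kcal/mol too low. On the carbon-carbon distance, the blind forecast of 2.15 Å for C8-C5 at the transition state came out 0.31 Å too long. On the carbon-oxygen distance, the forecast of 1.95 Å for O6-C3 came out 0.21 Å too short. On the position of the saddle point, the blind forecast that the transition state would be central holds: the saddle point is central.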